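`C[C:5]1=[C:8](F)[CH2:4][S:1](=O)(=O)[CH2:6]1>>C[C:5]([C:8](F)=[CH2:4])=[CH2:6].O=[S:1]=O`

`C[C:5]1=[C:8](CC#N)[CH2:4][S:1](=O)(=O)[CH2:6]1>>C[C:5]([C:8](CC#N)=[CH2:4])=[CH2:6].O=[S:1]=O`

Read from left to right, both reactions drawn here are of one class: each is a cheletropic loss of sulfur dioxide from a 3-sulfolene to a diene.

The fluoro member and the cyanomethyl member differ at one spot: the fluoro member has a fluorine on C8, and the cyanomethyl member has a methylene carrying a cyano group there. The rest of the two starting molecules is identical. Each is a five-membered ring made of S1, C4, C8, C5 and C6. The sulfur carries two oxygens as a sulfone, C4 and C6 are ring methylenes, C8 and C5 share the ring double bond, and C5 carries a methyl group. Two bonds break in each reaction, C4-S1 and C6-S1. As drawn, C4-C8 rises to a double bond, C5-C6 rises to a double bond, and C8-C5 drops to a single bond. The changed group sits on C8. That atom has no bond to sulfur; it is bonded to C4, which loses its bond to S1. The ring opens, and S1 leaves with its two oxygens as sulfur dioxide. What remains is an open-chain diene with methylene ends at C4 and C6, the methyl group on C5, and the fluorine or the cyanomethyl group on C8, one of its two inner carbons.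

The kind of energy and the medium stay the same throughout: electronic energy, in the gas phase; each structure is the one optimised at B3LYP-D3(BJ)/def2-SVP, whatever the level of its energy; the two barriers have the same kind of zero: the reactant at its lowest located minimum; a gap is called only where it is larger than 1.0 kcal/mol.

At B3LYP/def2-SVP, the fluoro member has a barrier of 19.9 kcal/mol and the cyanomethyl member one of 21.6 kcal/mol; the fluoro member's is the lower by 1.7 kcal/mol.

The fluoro member's barrier stands at 20.0 kcal/mol and the cyanomethyl member's at 21.0 kcal/mol at B3LYP-D3(BJ)/def2-SVP: the two lie 1.0 kcal/mol apart, too close to call.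

From B3LYP/def2-SVP to B3LYP-D3(BJ)/def2-SVP the fluoro member's barrier moves by +0.1 kcal/mol and the cyanomethyl member's by -0.6 kcal/mol; with its sign, as the cyanomethyl member's barrier less the fluoro member's, the gap reads +1.7 kcal/mol and then +1.0 kcal/mol: a move of 0.7 kcal/mol.

Over 397 counted pairs, made of 293 reactions of this class, the sizes of the moves have these medians: 0.7 kcal/mol for a barrier, 0.5 kcal/mol for a gap; for eight of ten gaps the move is 1.1 kcal/mol or less; among the 246 pairs with a called gap at B3LYP/def2-SVP the order is the same at B3LYP-D3(BJ)/def2-SVP for 192, the other way round for none and too close to call for 54; this pair is among those counted.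

For a further pair of this class, the gap at B3LYP-D3(BJ)/def2-SVP is usually found within 1.1 kcal/mol of the gap at B3LYP/def2-SVP; a single barrier moves further, though by less than twice as much: 0.7 kcal/mol in the median against 0.5 kcal/mol; none of these numbers says how accurate either level is.

This pair's gap moves by 0.7 kcal/mol, within the allowance of 1.1 kcal/mol; and the order that is called at B3LYP/def2-SVP cannot be called at B3LYP-D3(BJ)/def2-SVP.

How often such an estimate holds was counted on some computed cases of the class; for further cases it may hold less often.

With the geometries unchanged, a better level, ωB97M-V/def2-TZVP, gives barriers of 33.9 kcal/mol for the fluoro member and 34.8 kcal/mol for the cyanomethyl member.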